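`N#C[C:8]1=[C:2](C#N)[C@H:5]2[CH2:6][CH2:9][C@@H:7]1[CH:10]=[C:11]2c1ccc(Br)cc1`

Cyano groups stand on C2 and C8, which are joined by a double bond, and a bromophenyl group stands on C11, the double-bond partner of C10. C2 is bonded to the bridgehead C5 and C8 to the bridgehead C7, while C11 is bonded to C5 and C10 to C7. C6 and C9 form an unsubstituted two-carbon bridge between C5 and C7. The reaction as drawn is `N#C[C:8]1=[C:2](C#N)[C@H:5]2[CH2:6][CH2:9][C@@H:7]1[CH:10]=[C:11]2c1ccc(Br)cc1>>N#C[c:8]1[c:2](C#N)[cH:5][c:11](-c2ccc(Br)cc2)[cH:10][cH:7]1.[CH2:6]=[CH2:9]`. As drawn, from left to right, this step is a retro-Diels-Alder loss of an alkene from a bicyclooctadiene to an arene. C5-C6 and C7-C9 break, and C6-C9 rises to a double bond in `C=C`. The six remaining ring carbons form the central ring of `N#Cc1ccc(-c2ccc(Br)cc2)cc1C#N`.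

The forecaster reasoned that neither substituent touched the breaking bonds. The unsubstituted bridge should offer no radical or ionic stabilization. The forecaster expected a barrier near that of the parent bicyclooctadiene fragmentation. Polarization and conjugation of the cyano and aryl groups with the incipient ring should lower it. The forecaster judged that the new arene ring would drive the step; it thought that exchanging two single bonds for one double bond would offset this in part. It expected the step to run downhill in electronic energy.

Barriers are counted from the reactant at its lowest located minimum; unless something else is named they are given in electronic energy, in the gas phase, at ωB97M-V/def2-TZVP//B3LYP-D3(BJ)/def2-SVP. The calculation gives a 36.7 kcal/mol barrier in electronic energy above the reactant at its lowest located minimum at ωB97M-V/def2-TZVP//B3LYP-D3(BJ)/def2-SVP in the gas phase. The blind forecast of 34.0 kcal/mol for the barrier in electronic energy above the reactant at its lowest located minimum at ωB97M-V/def2-TZVP//B3LYP-D3(BJ)/def2-SVP in the gas phase was 2.7 kcal/mol too low. The minimum at the reactant end of the path is a starting point of its own, and from it the count comes to a 36.7 kcal/mol barrier in electronic energy above the minimum at the reactant end of the path at ωB97M-V/def2-TZVP//B3LYP-D3(BJ)/def2-SVP in the gas phase.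

Now the level of theory. The barrier in electronic energy above the reactant at its lowest located minimum in the gas phase, always with the saddle point and the minima on both sides as optimised at B3LYP-D3(BJ)/def2-SVP, comes to 30.9 kcal/mol at B3LYP-D3(BJ)/def2-SVP, 32.0 kcal/mol at B3LYP/6-31G(d), 35.9 kcal/mol at M06-2X/6-31G(d), 37.3 kcal/mol at PBE0-D3(BJ)/def2-SVP and 36.7 kcal/mol at ωB97M-V/def2-TZVP. Taken one at a time against the geometry's own level, in electronic energy in the gas phase, the change from B3LYP-D3(BJ)/def2-SVP to B3LYP/6-31G(d)//B3LYP-D3(BJ)/def2-SVP raises the barrier, counted from the reactant at its lowest located minimum, by 1.1 kcal/mol. Next, in electronic energy in the gas phase, the change from B3LYP-D3(BJ)/def2-SVP to M06-2X/6-31G(d)//B3LYP-D3(BJ)/def2-SVP raises the barrier, counted from the reactant at its lowest located minimum, by 5.0 kcal/mol. For the third comparison, in electronic energy in the gas phase, the change from B3LYP-D3(BJ)/def2-SVP to PBE0-D3(BJ)/def2-SVP//B3LYP-D3(BJ)/def2-SVP raises the barrier, counted from the reactant at its lowest located minimum, by 6.4 kcal/mol.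

The solvent shifts come last. For toluene, going from the gas phase to a conductor-like polarizable continuum model of toluene at B3LYP-D3(BJ)/def2-SVP, in electronic energy, moves the barrier, counted from the reactant at its lowest located minimum, by 0.5 kcal/mol, which counts as about the same. With the second toluene model, going from the gas phase to the SMD (solvation model based on density) continuum model of toluene at B3LYP-D3(BJ)/def2-SVP, in electronic energy, moves the barrier, counted from the reactant at its lowest located minimum, by 0.4 kcal/mol, which counts as about the same. For acetonitrile, going from the gas phase to the SMD (solvation model based on density) continuum model of acetonitrile at B3LYP-D3(BJ)/def2-SVP, in electronic energy, moves the barrier, counted from the reactant at its lowest located minimum, by 0.3 kcal/mol, which counts as about the same.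

The step leads on to its products. The path shows a reaction energy in electronic energy between the minima at the two ends of the path at B3LYP-D3(BJ)/def2-SVP in the gas phase that comes to 0.1 kcal/mol. It also shows a reaction energy in electronic energy between the minima at the two ends of the path at ωB97M-V/def2-TZVP//B3LYP-D3(BJ)/def2-SVP in the gas phase that comes to 3.3 kcal/mol. The two sides show a reaction energy in electronic energy between the separate, relaxed molecules of the two sides at ωB97M-V/def2-TZVP//B3LYP-D3(BJ)/def2-SVP in the gas phase that comes to 6.9 kcal/mol. The blind forecast of -26.0 kcal/mol for the reaction energy in electronic energy between the separate, relaxed molecules of the two sides at ωB97M-V/def2-TZVP//B3LYP-D3(BJ)/def2-SVP in the gas phase was 32.9 kcal/mol too low.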